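Let us start with the groups on the reacting atoms in this reaction: `C[S:1][O:6][C:9]1([C:8]#[C:5]c2ccc(C#N)cc2)CCC1>>C[S@:1](=[O:6])[C:5](c1ccc(C#N)cc1)=[C:8]=[C:9]1CCC1`. The step drawn here, read from left to right, is a [2,3]-sigmatropic rearrangement of a propargylic sulfenate to an allenyl sulfoxide.

What sits on S1? A methyl group and O6. What sits on C9? It carries O6 and the alkyne carbon C8, and its two remaining bonds go to methylene carbons of a four-membered carbon ring. And at the other end of the alkyne? C5 carries a phenyl ring, with a cyano group para to C5. The left-hand molecule is therefore a cyclobutane whose ring carbon C9 bears both the sulfenate oxygen and the arylalkynyl group.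

Now read the right-hand side. What is this molecule? It is a sulfoxide in which S1 carries the methyl group, O6 and C5, and the drawing gives S1 a defined configuration. C5, C8 and C9 make up the allene. One end of it, C5, bears the cyanophenyl ring and the sulfur, and the other end, C9, belongs to the four-membered ring.

Which bonds differ between the two sides? C5-S1 forms, a new bond from sulfur to the aryl-bearing alkyne carbon. C9-O6 breaks, which detaches the oxygen from the ring carbon. O6-S1 rises to a double bond, and C8-C9 rises to a double bond as well. C5-C8 is drawn as a triple bond on the left and as a double bond on the right.

By reaction energy is meant the difference between the reactant and the product, each at its lowest located minimum; one set of geometries, optimised at B3LYP-D3(BJ)/def2-SVP, serves both levels; the comparison is of electronic energies in the gas phase. This step's reaction energy is 9.6 kcal/mol at B3LYP-D3(BJ)/def2-SVP and 2.4 kcal/mol at ωB97M-V/def2-TZVP; the shift is -7.2 kcal/mol. For this class (138 counted steps), the median shift is -7.8 kcal/mol and eight of ten fall between -9.1 kcal/mol and -6.7 kcal/mol; among those counted, this step lies inside that span. For a further step of this class, the reaction energy at ωB97M-V/def2-TZVP is estimated as the one at B3LYP-D3(BJ)/def2-SVP less 7.8 kcal/mol, give or take 1.3 kcal/mol, as far as that span reaches from the median; the margin tells how well the one level can stand in for the other in this class, not how accurate either is. Applied to this step, the rule turns 9.6 kcal/mol into 1.8 kcal/mol (less 7.8 kcal/mol); the value computed at ωB97M-V/def2-TZVP is 2.4 kcal/mol, 0.6 kcal/mol away, inside the margin; the rule aside, 7.2 kcal/mol separates the value at B3LYP-D3(BJ)/def2-SVP from the value at ωB97M-V/def2-TZVP. By experiment this kind of rearrangement runs downhill, even where a calculation makes it uphill: in solution, propargylic sulfenates as a rule turn wholly into the allenyl sulfoxides.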